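`C[Si](C)(C)[N:5]=[N+:9]=[N-:8].C1CC1[CH:2]=[CH2:7]`

The bonds change in a ring of five atoms: N5, N9 and N8 from the azide, C7 and C2 from the alkene. The azide is `C[Si](C)(C)[N:5]=[N+:9]=[N-:8]`, a chain of three nitrogen atoms in which N5 bears the trimethylsilyl group, N9 is the middle atom with the formal positive charge, and N8 is the free end with the formal negative charge. The alkene is `C1CC1[CH:2]=[CH2:7]`, where C2 bears the cyclopropyl group and C7 is the methylene end.

What has to happen to reach `C[Si](C)(C)[N:5]1[N:9]=[N:8][CH2:7][C@H:2]1C1CC1`? The silylated nitrogen joins the substituted carbon, and N5-C2 forms. The free nitrogen end joins the methylene carbon, and N8-C7 forms. Inside the alkene, C2-C7 drops to a single bond. Inside the azide, N5-N9 drops to a single bond, while N9 and N8 stay joined by a drawn double bond and the formal charges vanish. The cyclopropyl ring and the silyl group are carried along with the same bonds as at the start.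

Several things are open. Where do the two pairs of atoms stand at the start of the stretch in which the bonds change, and what is the energy there? How high is the barrier, and where on the path does the transition state lie? Do the bond changes come in a single stage or in several? How far apart are the atoms of the two new bonds on the product side of the summit?

Two conventions come in ahead of any number. For the energies, what follows is electronic energy at B3LYP-D3(BJ)/def2-SVP in the gas phase wherever nothing else is named, with each barrier counted from the complex of the two partners. For the bonds, the bond orders are of Wiberg's kind, in the IAO basis and the charges are IAO charges.

The place to look at near the reactant end is the pair of gaps between the nitrogen ends and the alkene carbons. In the computed path, 3% into the stretch of the path in which the bonds change, the electronic energy at B3LYP-D3(BJ)/def2-SVP in the gas phase stands at 9.6 kcal/mol above the complex of the two partners; N5-C2 is 2.51 Å long (bond order 0.06), N8-C7 is 2.57 Å long (0.06).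

Next comes the height of the summit. The path passes over a 20.8 kcal/mol barrier in electronic energy above the complex of the two partners at B3LYP-D3(BJ)/def2-SVP in the gas phase. On the same geometries the second method yields a 25.0 kcal/mol barrier in electronic energy above the complex of the two partners at ωB97M-V/def2-TZVP//B3LYP-D3(BJ)/def2-SVP in the gas phase.

Where on the path does this summit stand? According to the calculation, the transition state comes at 46% of the stretch of the path in which the bonds change. As a verdict on its position, judged by how far the bond changes have come, the transition state is early.

How are the changes spread over the path? Along the path the bonds change in one stage. For the bond at the substituted carbon, N5-C2 reaches half of its change at 58% of the stretch of the path in which the bonds change. For the bond at the methylene end, N8-C7 reaches half of its change at 52% of that stretch.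

What remains is the product side of the summit, where the same two gaps are the thing to watch, now with the ring closing around them. On that side, 76% into the stretch of the path in which the bonds change, the electronic energy at B3LYP-D3(BJ)/def2-SVP in the gas phase stands at 9.6 kcal/mol above the complex of the two partners; N5-C2 is 1.88 Å long (bond order 0.68), N8-C7 is 1.74 Å long (0.81).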